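Student: How far along its path does the saddle point of this step lie, and does that go with the other steps of its class?

Tutor: Begin with the groups that sit on the reacting carbons, which the drawing gives directly: `C1COC([C:9](/[CH:1]=[CH:2]/COC[CH:7]=[CH2:8])=[CH2:5])O1>>C1COC([C:9]2=[CH:1][C@H:2]3COC[C@@H:7]3[CH2:8][CH2:5]2)O1`. The step drawn here, read from left to right, is an intramolecular Diels-Alder reaction. In plain form, the reactant is `C=CCOC/C=C/C(=C)C1OCCO1` and the product is `C1=C(C2OCCO2)CC[C@H]2COC[C@H]12`.

Take the reactant atom by atom. The chain of C5, C9, C1 and C2 is the diene. C5 is an unsubstituted methylene end, joined by a double bond to C9. C9 is joined by a single bond to C1, and C1 is joined by a double bond to C2. C1 carries one hydrogen and nothing else.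

C9 carries the one substituent on the inner part of the chain, an acetal carbon. That carbon bears one hydrogen and belongs to a five-membered ring, completed by two oxygen atoms and two methylene groups.

C2 carries a hydrogen and the tether. Walking along the tether from C2, you meet a methylene group, then an ether oxygen, then another methylene group, and that one is attached to C7. C7 and C8 are the two carbons of the terminal alkene, which is the dienophile. C7 bears a hydrogen and the tether, and C8 is an unsubstituted methylene end.

Now for what changes between the two structures. Two bonds form, and each joins an end of the diene to a carbon of the dienophile: C2-C7 forms, and C5-C8 forms. Four bonds change order. C9-C5 drops to a single bond, C2-C1 drops to a single bond, and C7-C8 drops to a single bond. C1-C9 rises to a double bond. No atom leaves the molecule, and the reactant and the product are isomers.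

The product holds two fused rings: a six-membered carbocycle with one double bond, and a five-membered ring that contains the ether oxygen. The acetal ring stays attached to C9, which now stands in the new double bond to C1. C2 and C7 are the two fusion atoms, and each is drawn as a stereocentre bearing one hydrogen.

At B3LYP-D3(BJ)/def2-SVP in the gas phase: electronic energies, counted from the minimum at the reactant end of the path; a bond's progress is the share made of its change in Wiberg bond order between the path's two ends. This step's barrier is 17.8 kcal/mol and its reaction energy -39.5 kcal/mol. The saddle point in numbers: C2-C7 2.20 Å (bond order 0.33) and C5-C8 2.31 Å (bond order 0.35). 35%: so far, on the mean, the two forming bonds have come at the saddle point; over 166 steps of the class, computed alike, the median is 35%, and the middle eight tenths run from 33% to 38%: this step lies inside that span. Halved at the median of their reaction energies, -36.3 kcal/mol, these steps show a median of 34% at the saddle points of the more downhill half and of 37% in the other half: in this class the bonds have come less far at the saddle points of the more downhill steps; this step is of the more downhill half. Three classes, computed alike and ordered by their median reaction energies, each with that median and, behind it, the median of how far the bonds have come at its saddle points: this step's own class, 166 steps: -36.3 kcal/mol, 35%; 43 steps of the kind a 4 pi electrocyclic ring closure of a pentadienyl cation: -19.5 kcal/mol, 29%; 128 steps of the kind a loss of dihydrogen from a five-membered ring (a 1,4-elimination across the ring): +10.1 kcal/mol, 47%. In this step's class the bonds have come within 3 points of the class's median in eight of ten or more of the steps: so much to allow for on a next step of the class; less far the more downhill that next step is.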